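Start with the groups in `C/[N:5]=[C:6](\N)[NH:7][C:9](=O)O>>[H]/[N:7]=[C:6](\N)[N:5](C)[C:9](=O)O`: N5 carries a methyl group and a double bond to C6, C6 carries an amino group, N7 sits between C6 and C9 and carries one hydrogen, and C9 is the carbon of a carboxyl group, with its carbonyl oxygen and its hydroxyl. A carbon-nitrogen bond forms, a carbon-nitrogen bond breaks, a carbon-nitrogen single bond becomes a double bond and a carbon-nitrogen double bond becomes a single bond: this step and the other members of its class, steps that start from one molecule, taken from two public data sets and computed anew, share this pattern of bonds. Of a structure only the changing bonds, and which of them have an atom in common, decide on membership; 9 non-hydrogen atoms is the largest member's size.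

C6 is bonded to three nitrogens, N5, N7 and the amino nitrogen, so the reactant is a guanidine with a carboxyl group on N7. N5 and N7 are both bonded to C6, one atom apart, and C9 is the atom that passes from the one nitrogen to the other. C9-N5 forms and N7-C9 breaks. Inside the guanidine, N7-C6 rises to a double bond and C6-N5 drops to a single bond. At the saddle point N5, C6, N7 and C9 make a ring of four atoms. In the product, N5 bears the methyl group, the carboxyl group and C6, and N7 bears its hydrogen and C6.

Barriers from the minimum at the reactant end of the path, in electronic energy, in the gas phase, on geometries optimised at B3LYP-D3(BJ)/def2-SVP. Between B3LYP/def2-SVP and B3LYP-D3(BJ)/def2-SVP this step's barrier moves by -0.4 kcal/mol: from 33.4 kcal/mol to 33.0 kcal/mol. For that change the class's median is 0.0 kcal/mol over 83 steps computed alike; eight of ten lie between -0.8 kcal/mol and +0.7 kcal/mol; this step lies inside that span. The class's median move is small, 0.0 kcal/mol, so it is the allowance that counts; the barrier at B3LYP-D3(BJ)/def2-SVP of a next step computed alike is estimated by its barrier at B3LYP/def2-SVP with the class's median added, give or take 0.8 kcal/mol: of the steps counted, eight of ten or more bear that out. Taken as it is, this step's barrier at B3LYP/def2-SVP misses the one at B3LYP-D3(BJ)/def2-SVP by 0.4 kcal/mol; once the median is added the distance is 0.4 kcal/mol (the sum: 33.4 kcal/mol): within the allowance. This step belongs to the 83 steps counted.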